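What has to happen to the bonds in `C=[CH:3][N:9](N)[C@@H:5](O)[O:1]C>>N/[N:9]=[CH:5]/O.C=[CH:3][O:1]C`? C3-O1 forms, N9-C3 breaks, C5-O1 breaks and C5-N9 rises to a double bond. Reading the drawing, C3 is the inner carbon of the vinyl group on N9, and N9 also carries the amino group. C5 carries the hydroxyl group, N9 and O1, and O1 carries the methyl group. So O1 leaves C5 and ends up on C3, while N9 gives up C3 and stays with C5. At the saddle point the reacting atoms form a ring of four atoms: C3, N9, C5 and O1.

A careful reader wants to know where these structures come from. The saddle point and the minima on both sides were optimised at B3LYP-D3(BJ)/def2-SVP, and every other level below is a single point on those structures. Three things remain open. How high is the saddle point? How do the two ends of the path stand to one another? And how far do these numbers differ from level to level?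

For the energies that come, the level is B3LYP-D3(BJ)/def2-SVP in the gas phase and the energies are given in electronic energy, unless something else is named; a barrier is counted from the minimum at the reactant end of the path. The climb from the reactant end is the thing to pin down, and the optimisation's own level gives a 73.5 kcal/mol barrier in electronic energy above the minimum at the reactant end of the path at B3LYP-D3(BJ)/def2-SVP in the gas phase. For the two ends of the path, the calculation has a 10.7 kcal/mol reaction energy in electronic energy between the minima at the two ends of the path at B3LYP-D3(BJ)/def2-SVP in the gas phase.

Now the sceptic's question: what do other levels give on the structures already in hand? The next level to check keeps the basis set and carries no dispersion term. On the same geometries it yields a 73.2 kcal/mol barrier in electronic energy above the minimum at the reactant end of the path at B3LYP/def2-SVP//B3LYP-D3(BJ)/def2-SVP in the gas phase. The two ends of the path are separated by an 8.9 kcal/mol reaction energy in electronic energy between the minima at the two ends of the path at B3LYP/def2-SVP//B3LYP-D3(BJ)/def2-SVP in the gas phase. What, then, is the size of the dispersion term's share in the barrier? At B3LYP-D3(BJ)/def2-SVP, in electronic energy, the D3(BJ) dispersion term moves the barrier, counted from the minimum at the reactant end of the path, by 0.4 kcal/mol, which counts as about the same.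

One level is left to examine, again a single point on those geometries. How high is the saddle point there? On those geometries the calculation comes to a 73.3 kcal/mol barrier in electronic energy above the minimum at the reactant end of the path at ωB97M-V/def2-TZVP//B3LYP-D3(BJ)/def2-SVP in the gas phase. For the two ends of the path, it returns an 11.5 kcal/mol reaction energy in electronic energy between the minima at the two ends of the path at ωB97M-V/def2-TZVP//B3LYP-D3(BJ)/def2-SVP in the gas phase. The last thing to ask for is the shift against the level of the optimisation: in electronic energy in the gas phase, the change from B3LYP-D3(BJ)/def2-SVP to ωB97M-V/def2-TZVP//B3LYP-D3(BJ)/def2-SVP moves the barrier, counted from the minimum at the reactant end of the path, by 0.2 kcal/mol, which counts as about the same.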